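`CC(C)[C:9]#[N+:7][O-:6].CS/[CH:2]=[CH:4]/C`

Across nine members of one ring closure that differ in a single group on C2, what changes along with the barrier?

All nine start from the same molecule, `CC(C)[C:9]#[N+:7][O-:6]`, whose chain C9-N7-O6 meets a carbon-carbon double bond between C2 and C4. In the methylthio member the whole change reads `CC(C)[C:9]#[N+:7][O-:6].CS/[CH:2]=[CH:4]/C>>CS[C@H:2]1[C:9](C(C)C)=[N:7][O:6][C@@H:4]1C`. Two bonds form, C9-C2 and O6-C4, and the reacting atoms C9, N7, O6, C4 and C2 make up a ring of five atoms at the transition state. C2-C4 drops to a single bond in the same step. C9-N7 is drawn as a triple bond in `CC(C)[C:9]#[N+:7][O-:6]` and as a double bond in the product `CS[C@H:2]1[C:9](C(C)C)=[N:7][O:6][C@@H:4]1C`. C4 carries a methyl group in every member, and C9 carries the same isopropyl group.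

What differs sits directly on C2, an end of the new bond C9-C2. Read by the atom that joins the group to C2, the members fall into five sets: sulfur in the methylthio member, `C/[CH:4]=[CH:2]/SC`; oxygen in the methoxy member, `C/[CH:4]=[CH:2]/OC`; nitrogen in the nitro member, `C/[CH:4]=[CH:2]/[N+](=O)[O-]`; a halogen in the chloro and bromo members, `C/[CH:4]=[CH:2]/Cl` and `C/[CH:4]=[CH:2]/Br`; and carbon in the hydroxymethyl, formyl, methyl and trifluoromethyl members. In the methyl member, `C/[CH:2]=[CH:4]/C`, the same group stands on C2 and on C4.

How high is the climb, and how wide is its spread? In this discussion, what follows is electronic energy at ωB97M-V/def2-TZVP on geometries from B3LYP-D3(BJ)/def2-SVP in the gas phase wherever nothing else is named, with each barrier counted from the separated molecules. The lowest barriers in electronic energy above the separated molecules at ωB97M-V/def2-TZVP//B3LYP-D3(BJ)/def2-SVP in the gas phase in the series are about the same: 8.7 kcal/mol for the nitro member and 8.8 kcal/mol for the formyl member. The highest barrier in electronic energy above the separated molecules at ωB97M-V/def2-TZVP//B3LYP-D3(BJ)/def2-SVP in the gas phase in the series is 17.0 kcal/mol, for the methoxy member. The series spans a range of 8.3 kcal/mol between the lowest and the highest value of the barrier in electronic energy above the separated molecules at ωB97M-V/def2-TZVP//B3LYP-D3(BJ)/def2-SVP in the gas phase in the series. The methylthio member has a 14.3 kcal/mol barrier in electronic energy above the separated molecules at ωB97M-V/def2-TZVP//B3LYP-D3(BJ)/def2-SVP in the gas phase for the methylthio member. The trifluoromethyl member shows an 11.4 kcal/mol barrier in electronic energy above the separated molecules at ωB97M-V/def2-TZVP//B3LYP-D3(BJ)/def2-SVP in the gas phase for the trifluoromethyl member. A halogen and a carbon group stand side by side in the next pair: the barrier in electronic energy above the separated molecules at ωB97M-V/def2-TZVP//B3LYP-D3(BJ)/def2-SVP in the gas phase for the chloro member, 14.0 kcal/mol, and that for the hydroxymethyl member, 13.4 kcal/mol, are about the same. Set the methyl member beside the bromo member, and the barrier in electronic energy above the separated molecules at ωB97M-V/def2-TZVP//B3LYP-D3(BJ)/def2-SVP in the gas phase for the methyl member, 14.6 kcal/mol, is higher than that for the bromo member, 13.3 kcal/mol.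

The reaction energy is the first quantity to set beside these. The ring closure of the formyl member carries a reaction energy of -44.9 kcal/mol in electronic energy between the separate, relaxed molecules of the two sides at ωB97M-V/def2-TZVP//B3LYP-D3(BJ)/def2-SVP in the gas phase for the formyl member. The nitro member comes with a reaction energy of -47.9 kcal/mol in electronic energy between the separate, relaxed molecules of the two sides at ωB97M-V/def2-TZVP//B3LYP-D3(BJ)/def2-SVP in the gas phase for the nitro member. The methoxy member has a reaction energy of -46.2 kcal/mol in electronic energy between the separate, relaxed molecules of the two sides at ωB97M-V/def2-TZVP//B3LYP-D3(BJ)/def2-SVP in the gas phase for the methoxy member. Does the reaction energy go along with the barrier here?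

Among the nine members, in thirteen of the twenty-two pairs that differ in both, the lower barrier in electronic energy above the separated molecules at ωB97M-V/def2-TZVP//B3LYP-D3(BJ)/def2-SVP in the gas phase goes with the higher reaction energy between the separate, relaxed molecules of the two sides, in the other nine with the lower: the two do not go one way together; in five further pairs the barrier differs though the reaction energy does not.

The bond orders are of Wiberg's kind, in the IAO basis and the charges are IAO charges, at B3LYP-D3(BJ)/def2-SVP.

What charge does C2 carry at the start of each path? Through sulfur, oxygen and nitrogen the calculation places C2 with a charge of -0.27 e at the reactant end of the path for the methylthio member, C2 with a charge of 0.04 e at the reactant end of the path for the methoxy member and C2 with a charge of -0.13 e at the reactant end of the path for the nitro member. The two halogen-bearing members have C2 with a charge of -0.17 e at the reactant end of the path for the chloro member and C2 with a charge of -0.23 e at the reactant end of the path for the bromo member. Two of the carbon groups come with C2 with a charge of -0.16 e at the reactant end of the path for the hydroxymethyl member and C2 with a charge of -0.21 e at the reactant end of the path for the formyl member. The other two carbon groups come with C2 with a charge of -0.15 e at the reactant end of the path for the methyl member and C2 with a charge of -0.23 e at the reactant end of the path for the trifluoromethyl member. Set against the climb, across the series the barrier in electronic energy above the separated molecules at ωB97M-V/def2-TZVP//B3LYP-D3(BJ)/def2-SVP in the gas phase shows no usable straight-line relation with the charge on C2 at the reactant end of the path.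

How far have the new bonds come at the saddle point, and how evenly? The transition state is early in all nine members. Evenness has its own measure, the synchronicity. Three of the members show a synchronicity of 0.85 at the transition state of the methoxy member, a synchronicity of 0.86 at the transition state of the methyl member and a synchronicity of 0.87 at the transition state of the hydroxymethyl member. Another three show a synchronicity of 0.88 at the transition state of the methylthio member, a synchronicity of 0.90 at the transition state of the chloro member and a synchronicity of 0.91 at the transition state of the bromo member. The remaining three show a synchronicity of 0.95 at the transition state of the nitro member, a synchronicity of 0.96 at the transition state of the trifluoromethyl member and a synchronicity of 0.97 at the transition state of the formyl member.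

The separate bonds can be read member by member. In the methoxy member, where oxygen stands on C2, C9-C2 has covered 35% of the way to its product bond order at the transition state of the methoxy member, and O6-C4 has covered 26% of the way to its product bond order. For the formyl group, C9-C2 has covered 28% of the way to its product bond order at the transition state of the formyl member, and O6-C4 has covered 30% of the way to its product bond order. In the calculation, O6-C4 and C9-C2 are about equally far along at the transition state of the formyl member. With the nitro group on C2, C9-C2 has covered 29% of the way to its product bond order at the transition state of the nitro member, and O6-C4 has covered 32% of the way to its product bond order. The optimised structure of that member has the same verdict of its own: O6-C4 and C9-C2 are about equally far along at the transition state of the nitro member.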